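In `[CH2:4]=[S+:6][O-:3].FC(F)(F)[C:9]1=[CH:5]CCC1>>FC(F)(F)[C@:9]12CCC[C@H:5]1[CH2:4][S:6][O:3]2`, the two reacting carbons of the alkene carry different groups: C9 bears the trifluoromethyl group, while C5 bears one hydrogen. The alkene's ring holds five carbons. On the other partner, the methylene end C4 is doubly bonded to S6, which has a formal positive charge, and S6 is bonded to O3, which has a formal negative charge. Two bonds form, C4-C5 and O3-C9. C4-S6 drops to a single bond, and C5-C9 drops to a single bond. The step drawn here, read from left to right, is a 1,3-dipolar cycloaddition of a sulfine (a thiocarbonyl oxide) to an alkene. The ring that holds the reacting double bond sits under the dipole's middle atom, and the group on that ring's reacting carbon points away from that atom.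

How high is the barrier to this step, and from what zero is it counted? How far does its value move with the level of theory, and how far with the medium? For the step at hand, the level is ωB97M-V/def2-TZVP//B3LYP-D3(BJ)/def2-SVP in the gas phase and the energies are given in electronic energy, unless something else is named; a barrier is counted from the separated molecules. Two partners offer two zeros: the separated molecules and the complex that they form. Computed from the first, the step has a barrier of 19.4 kcal/mol in electronic energy above the separated molecules at ωB97M-V/def2-TZVP//B3LYP-D3(BJ)/def2-SVP in the gas phase. Computed from the second, the same saddle point has a barrier of 24.6 kcal/mol in electronic energy above the complex of the two partners at ωB97M-V/def2-TZVP//B3LYP-D3(BJ)/def2-SVP in the gas phase. Counted from the complex of the two partners the barrier in electronic energy at B3LYP-D3(BJ)/def2-SVP in the gas phase is 8.6 kcal/mol higher than counted from the separated molecules. Keep basis-set superposition in mind: with a double-zeta basis, partners that sit close use each other's basis functions, so the complex and the saddle point both come out a few kcal/mol too low relative to the separated molecules.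

The next question is the level of theory, with every geometry held as it is. The barrier in electronic energy above the separated molecules in the gas phase, always with the saddle point and the minima on both sides as optimised at B3LYP-D3(BJ)/def2-SVP, comes to 7.5 kcal/mol at B3LYP-D3(BJ)/def2-SVP, 17.0 kcal/mol at B3LYP-D3(BJ)/def2-TZVP, 10.7 kcal/mol at M06-2X/6-31G(d) and 19.4 kcal/mol at ωB97M-V/def2-TZVP. Two of these values also stand as shifts from the level of the geometries. Set against B3LYP-D3(BJ)/def2-SVP, B3LYP-D3(BJ)/def2-TZVP//B3LYP-D3(BJ)/def2-SVP raises the barrier, counted from the separated molecules, by 9.5 kcal/mol, both in electronic energy in the gas phase. Set against B3LYP-D3(BJ)/def2-SVP, M06-2X/6-31G(d)//B3LYP-D3(BJ)/def2-SVP raises the barrier, counted from the separated molecules, by 3.2 kcal/mol, both in electronic energy in the gas phase.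

Going from the gas phase to a conductor-like polarizable continuum model of acetonitrile at B3LYP-D3(BJ)/def2-SVP, in electronic energy, raises the barrier, counted from the separated molecules, by 1.4 kcal/mol, while going from the gas phase to the SMD (solvation model based on density) continuum model of acetonitrile at B3LYP-D3(BJ)/def2-SVP, in electronic energy, moves the barrier, counted from the separated molecules, by 0.6 kcal/mol, which counts as about the same. Going from the gas phase to a conductor-like polarizable continuum model of toluene at B3LYP-D3(BJ)/def2-SVP, in electronic energy, moves the barrier, counted from the separated molecules, by 0.8 kcal/mol, which counts as about the same, while going from the gas phase to the SMD (solvation model based on density) continuum model of toluene at B3LYP-D3(BJ)/def2-SVP, in electronic energy, moves the barrier, counted from the separated molecules, by 0.8 kcal/mol, which counts as about the same.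

The step ends in `FC(F)(F)[C@:9]12CCC[C@H:5]1[CH2:4][S:6][O:3]2`, where C9 and C5 are shared by the carbocycle and a new ring of five atoms that holds S6 and O3. The step has a reaction energy of -33.3 kcal/mol in electronic energy between the minima at the two ends of the path at ωB97M-V/def2-TZVP//B3LYP-D3(BJ)/def2-SVP in the gas phase. The same step has a reaction energy of -39.6 kcal/mol in electronic energy between the minima at the two ends of the path at B3LYP-D3(BJ)/def2-SVP in the gas phase.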